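The groups on the reacting atoms can be read straight off the drawing, `C/[N:3]=[N+:4](\C)[N-:5]C(=O)C(F)(F)F.O=[N+]([O-])[CH:7]=[CH2:9]>>C[N:3]1[N:4](C)[N:5](C(=O)C(F)(F)F)[CH2:9][C@H:7]1[N+](=O)[O-]`. On the left stand two molecules. The azimine `C/[N:3]=[N+:4](\C)[N-:5]C(=O)C(F)(F)F` is a chain of three nitrogens: N3 carries a methyl group and is double-bonded to N4, N4 carries a second methyl group and the formal positive charge, and N5 at the other end carries the formal negative charge and a trifluoroacetyl group. In the alkene `O=[N+]([O-])[CH:7]=[CH2:9]`, C7 carries the nitro group and one hydrogen, and C9 is a methylene end, double-bonded to C7. The step drawn here, read from left to right, is a 1,3-dipolar cycloaddition of an azimine to an alkene.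

On the right stands a single molecule, `C[N:3]1[N:4](C)[N:5](C(=O)C(F)(F)F)[CH2:9][C@H:7]1[N+](=O)[O-]`, with a five-membered ring made of N3, N4, N5, C9 and C7. No atom is lost: the product holds every atom of both molecules on the left. Two bonds form. N3-C7 is a new bond, joining the end nitrogen with the methyl group to the carbon with the nitro group. N5-C9 is a new bond, joining the nitrogen with the trifluoroacetyl group to the methylene end. N3-N4 drops to a single bond, and C7-C9 drops to a single bond. The formal charges on N4 and N5 are gone on the product side, and each of the three ring nitrogens is neutral as drawn, with three single bonds. The drawing marks C7 as a stereocentre, with the nitro group, a hydrogen, N3 and C9 around it.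

All energies are electronic energies in the gas phase; both levels are run on one set of geometries, from B3LYP-D3(BJ)/def2-SVP; reaction energies are differences between the separate, relaxed molecules of the two sides. From B3LYP-D3(BJ)/def2-SVP to B3LYP-D3(BJ)/def2-TZVP this step's reaction energy goes from -45.3 kcal/mol to -34.1 kcal/mol: a shift of +11.2 kcal/mol. Among the 232 steps counted for this class, the median shift is +10.0 kcal/mol, with eight of ten between +8.5 kcal/mol and +11.5 kcal/mol; this step is among those counted and lies inside that span. As to a further step of the class, its reaction energy at B3LYP-D3(BJ)/def2-SVP plus 10.0 kcal/mol stands for the one at B3LYP-D3(BJ)/def2-TZVP, give or take 1.5 kcal/mol (how far that span reaches from its median); the margin is on the shift between the two levels alone, not on how accurate either level is. This step by the rule: -45.3 kcal/mol plus 10.0 kcal/mol comes to -35.3 kcal/mol; the calculation at B3LYP-D3(BJ)/def2-TZVP has -34.1 kcal/mol; the difference, 1.2 kcal/mol, is inside the margin.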